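`O=c1o[cH:7][cH:3][cH:6][c:2]1F.FC(F)[C:9]#[CH:4]>>O=C1O[C@@H:7]2[CH:3]=[CH:6][C@@:2]1(F)[C:9](C(F)F)=[CH:4]2`

`O=c1o[cH:7][cH:3][cH:6][c:2]1Cl.FC(F)[C:9]#[CH:4]>>O=C1O[C@H:7]2[CH:3]=[CH:6][C@:2]1(Cl)[C:9](C(F)F)=[CH:4]2`

The two reactions drawn here belong to one class: read from left to right, each is a Diels-Alder reaction of a 2-pyrone with an alkyne.

The single change between the two structures is the halogen on C2: the fluoro member carries fluorine there, the chloro member chlorine. Everything else is drawn alike in both reactions, apart from the products' opposite handedness at C2 and C7, which is arbitrary: each reaction gives both enantiomers. In each member the pyrone is a six-membered ring of the ring oxygen, the carbonyl carbon and the four carbons C2, C6, C3 and C7, and its diene runs from C2 through C6 and C3 to C7. C2 is bonded to the carbonyl carbon, and C7, which carries a hydrogen, to the ring oxygen. Both members share one partner: a terminal alkyne with a difluoromethyl group on C9 and a hydrogen on C4. Two bonds form, C2-C9 and C7-C4, and none breaks. Within the pyrone, C2-C6 and C3-C7 drop to single bonds and C6-C3 rises to a double bond; C9-C4, triple in the alkyne, is drawn double in the product. The halogen stands directly on a reacting atom, the one that forms the new bond to C9. Each product is a bicyclic lactone with C2 and C7 as bridgeheads, joined by three two-atom bridges: the lactone unit, C6-C3 and C9-C4.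

A barrier means, for both members, the height above the separated molecules; two barriers that lie 1.0 kcal/mol or less apart count as too close to call; every barrier below is an electronic energy in the gas phase; no structure is optimised anew for either level: the geometries are those of B3LYP-D3(BJ)/def2-SVP.

At B3LYP-D3(BJ)/def2-SVP one finds a barrier of 14.8 kcal/mol for the fluoro member and of 16.1 kcal/mol for the chloro member: the two lie 1.3 kcal/mol apart, and the fluoro member has the lower barrier.

At ωB97M-V/def2-TZVP the calculation gives 19.4 kcal/mol for the fluoro member and 20.9 kcal/mol for the chloro member; the fluoro member's is the lower by 1.5 kcal/mol.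

The fluoro member's barrier moves by +4.6 kcal/mol from B3LYP-D3(BJ)/def2-SVP to ωB97M-V/def2-TZVP, the chloro member's by +4.8 kcal/mol; with its sign, as the chloro member's barrier less the fluoro member's, the gap reads +1.3 kcal/mol and then +1.5 kcal/mol: a move of 0.2 kcal/mol.

Among 533 counted pairs that 315 reactions of the class form, the same change of level moves a barrier by 4.6 kcal/mol in the median and a pair's gap by 0.6 kcal/mol, sizes without sign; eight of ten gaps move by 1.4 kcal/mol or less; counted over the 344 pairs whose gap is called at B3LYP-D3(BJ)/def2-SVP: the same order at ωB97M-V/def2-TZVP in 251, the other order in 14, too close to call in 79; this pair is among those counted.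

With a further pair of the class in view, what the gap is at B3LYP-D3(BJ)/def2-SVP serves as the estimate at ωB97M-V/def2-TZVP, and eight of ten stay within 1.4 kcal/mol of that; against a gap's 0.6 kcal/mol, a barrier's own median move is 4.6 kcal/mol: twice as much or more; how true either level is lies outside these numbers.

For this pair the gap's move is 0.2 kcal/mol: within the 1.4 kcal/mol that covers eight cases of ten; the order of the two holds, with the fluoro member the lower at B3LYP-D3(BJ)/def2-SVP as at ωB97M-V/def2-TZVP.

How often such an estimate holds was counted on some computed cases of the class; for further cases it may hold less often.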